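What happens to this cycloaddition when the formyl group on the alkene is replaced by a trifluoroacetyl group?

Let us begin with the drawings, before any energy. The diene is `CS/[CH:3]=[CH:9]/[CH:8]=[CH2:5]`. Its methylthio group stands on C3 at one end, and C5 at the other end is a plain methylene. The alkene of the trifluoroacetyl member is `O=C(C(F)(F)F)[CH:2]=[CH2:6]`, and that of the formyl member is `O=C[CH:2]=[CH2:6]`. Two bonds form, C3-C2 and C5-C6, and a ring of six atoms closes. C8-C9 rises to a double bond, while C9-C3, C5-C8 and C6-C2 each drop to a single bond. The one change is the group on C2, an atom that takes a new bond. A carbonyl sits directly on C2 in both members, and the difference stands one atom further off: a trifluoromethyl group on that carbonyl carbon in one member, a hydrogen in the other.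

What might one foresee from that? The forecaster reasoned that the methylthio group would raise the occupied frontier level of the diene. The three fluorines should pull density from the carbonyl carbon, and that carbon should pull harder on the alkene. The forecaster mistook C2 for the alkene's electrophilic end, which is in fact the far carbon, C6, and reasoned that C2 should then be more electrophilic and that the empty frontier level should drop. The frontier gap should narrow with it. The forecaster expected the trifluoroacetyl member to have the lower barrier, and it guessed a size for the gap as well.

Energies are given in electronic energy at ωB97M-V/def2-TZVP//B3LYP-D3(BJ)/def2-SVP in the gas phase, unless something else is named, and a barrier is counted from the separated molecules. On the order of the two members, the blind forecast that the trifluoroacetyl member would have the lower barrier holds: the barrier in electronic energy above the separated molecules at ωB97M-V/def2-TZVP//B3LYP-D3(BJ)/def2-SVP in the gas phase for the trifluoroacetyl member, 7.9 kcal/mol, is lower than that for the formyl member, 13.3 kcal/mol. On the size of the gap, the blind forecast of 3.5 kcal/mol for the gap by which the trifluoroacetyl member would lie below the other, both barriers taken in electronic energy above the separated molecules at ωB97M-V/def2-TZVP//B3LYP-D3(BJ)/def2-SVP in the gas phase, came out 1.9 kcal/mol too small, which counts as a hit. The barrier in electronic energy above the separated molecules at ωB97M-V/def2-TZVP//B3LYP-D3(BJ)/def2-SVP in the gas phase of the trifluoroacetyl member lies 5.4 kcal/mol below that of the formyl member.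

Now look inside each transition state. By bond order is meant the Wiberg bond order in the IAO basis, by charge the IAO charge, at B3LYP-D3(BJ)/def2-SVP. The group stands on C2. The next bond to ask about is C3-C2. Here the share of its change in bond order that C3-C2 has made at the transition state of the formyl member, 16%, is larger than that at the transition state of the trifluoroacetyl member, 9%. The second new bond, C5-C6, joins the two methylene ends. At C5-C6 and at the four carbons that carry the new bonds, the two members are about the same in the share of its change in bond order that C5-C6 has made, the charge on C5, the charge on C3, the charge on C6 and the charge on C2, all at the transition state.

How do the two new bonds stand against each other within each member? At the transition state of the trifluoroacetyl member, C5-C6 is further along than C3-C2. Likewise, at the transition state of the formyl member, C5-C6 is further along than C3-C2. And where on the path do the two saddle points lie? The transition state is early in both members.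

What about the end of the step, the six-membered ring with its group on C2? The reaction energy in electronic energy between the separate, relaxed molecules of the two sides at ωB97M-V/def2-TZVP//B3LYP-D3(BJ)/def2-SVP in the gas phase for the formyl member, -43.6 kcal/mol, and that for the trifluoroacetyl member, -43.6 kcal/mol, are about the same.

One more look at the barriers, now at the level used for the geometries: the barrier in electronic energy above the separated molecules at B3LYP-D3(BJ)/def2-SVP in the gas phase for the formyl member, 5.3 kcal/mol, is higher than that for the trifluoroacetyl member, -1.1 kcal/mol.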